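Question: in `CC[C:8](=[CH2:9])[CH:6]=[O:3].C1C[CH:2]=[CH:1]O1>>CC[C:8]1=[CH:6][O:3][C@H:1]2OCC[C@H:2]2[CH2:9]1`, which atoms change their bonds, and how does this step stand among the others of its class?

In one reactant, `[CH2:9]=[C:8]([CH:6]=[O:3])CC`, C8 carries an ethyl group, the methylene end C9 through a double bond, and a formyl group whose carbon is C6 and whose oxygen is O3. The other reactant, `[CH:2]1=[CH:1]OCC1`, is a five-membered ring with one oxygen, and its double bond is C2-C1. C1 stands next to the ring oxygen, C2 stands next to a ring methylene, and each of these two carbons carries one hydrogen. As drawn, from left to right, this step is a hetero-Diels-Alder reaction of a heterodiene with an alkene.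

The heterodiene is the chain C9, C8, C6, O3, and the alkene is C2-C1. The product, `CC[C:8]1=[CH:6][O:3][C@H:1]2OCC[C@H:2]2[CH2:9]1`, is a fused bicycle. Two bonds form: C9-C2 and O3-C1. They close a six-membered ring of C9, C8, C6, O3, C1 and C2, which shares its C2-C1 edge with the five-membered ring. C9-C8 drops to a single bond, C6-O3 drops to a single bond, C2-C1 drops to a single bond, and C8-C6 rises to a double bond. C1 now holds two oxygens, O3 and the ring oxygen, and C9 is a methylene between C8 and C2.

The comparison is of electronic energies in the gas phase; each reaction energy is taken between the separate, relaxed molecules of the two sides; both levels are run on one set of geometries, from B3LYP-D3(BJ)/def2-SVP. This step's reaction energy reads -26.3 kcal/mol at B3LYP/def2-SVP and -33.2 kcal/mol at B3LYP-D3(BJ)/def2-SVP, a shift of -6.9 kcal/mol. In this class, with 174 steps counted, the median shift is -6.8 kcal/mol, with eight of ten between -8.8 kcal/mol and -5.6 kcal/mol; this step is among those counted and lies inside that span. Given a further step of the class, the reaction energy at B3LYP-D3(BJ)/def2-SVP is estimated as the one at B3LYP/def2-SVP less 6.8 kcal/mol, with a margin of 2.0 kcal/mol, as far as that span reaches from the median; that margin is on the change of level alone. Applied to this step, the rule turns -26.3 kcal/mol into -33.1 kcal/mol (less 6.8 kcal/mol); the calculation at B3LYP-D3(BJ)/def2-SVP has -33.2 kcal/mol; 0.1 kcal/mol apart, inside the margin.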